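`[CH:8]#[N+:5][S-:3].C[C:4](C)=[CH:9]c1ccc(Cl)cc1>>C[C:4]1(C)[CH:8]=[N:5][S:3][C@H:9]1c1ccc(Cl)cc1`

`[CH:8]#[N+:5][S-:3].C[C:4](C)=[CH:9]CC#N>>C[C:4]1(C)[CH:8]=[N:5][S:3][C@@H:9]1CC#N`

One class holds both reactions shown: taken from left to right as drawn, either one is a 1,3-dipolar cycloaddition of a nitrile sulfide to an alkene.

One group is swapped between the two structures: the 4-chlorophenyl member has a 4-chlorophenyl group on C9, and the cyanomethyl member has a cyanomethyl group there. In both members the left-hand side holds two molecules: the nitrile sulfide, a chain of C8, N5 and S3 with a hydrogen on C8, and an alkene with its double bond between C4 and C9. The right-hand side holds one molecule with a five-membered ring. Reading across the arrow, two new bonds are there that the left-hand side lacks: C8-C4 forms and S3-C9 forms. C4-C9 drops to a single bond. C8-N5, drawn triple on the left, is drawn double on the right. On the left-hand side the swapped group is bonded directly to C9, one end of the alkene. On the right-hand side it stands on that same atom, now a ring carbon bonded to S3 and C4. In the 4-chlorophenyl member, a benzene ring carbon touches C9, and the chlorine sits on the opposite corner of that ring. In the cyanomethyl member, a methylene carbon touches C9, and the cyano group sits beyond it.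

One definition serves both members: right-hand side less left-hand side, taken between the separate, relaxed molecules of the two sides; only the medium changes; the reaction energies stay electronic and at B3LYP-D3(BJ)/def2-SVP; in the solvent model no structure is relaxed again: reactants and products stand as optimised in the gas phase; lower means further towards the negative; at 1.0 kcal/mol or less apart, two reaction energies are too close to call.

The reaction energies in the gas phase are -43.3 kcal/mol (the 4-chlorophenyl member) and -44.7 kcal/mol (the cyanomethyl member); the cyanomethyl member's reaction energy is the lower of the two, by 1.4 kcal/mol.

In a conductor-like polarizable continuum model of toluene, -42.2 kcal/mol is computed as the reaction energy of the 4-chlorophenyl member, -43.3 kcal/mol as that of the cyanomethyl member, so that the cyanomethyl member lies 1.1 kcal/mol lower.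

The cyanomethyl member's reaction energy less the 4-chlorophenyl member's equals the energy of an exchange on paper, in which the cyanomethyl member's reaction runs forwards and the 4-chlorophenyl member's backwards.

Between the gas phase and the conductor-like model of toluene the shifts in reaction energy are +1.1 kcal/mol for the 4-chlorophenyl member, +1.4 kcal/mol for the cyanomethyl member; the difference between the two changes by 0.3 kcal/mol, from -1.4 kcal/mol to -1.1 kcal/mol.

In this class, where 1,131 pairs of 621 reactions are counted, this change of medium shifts a reaction energy by 1.4 kcal/mol and the difference within a pair by 0.4 kcal/mol, median sizes; in eight pairs out of ten the difference changes by at most 0.8 kcal/mol; for the 879 pairs that can be ranked in the gas phase, the ranking in the conductor-like model of toluene is the same in 854, reversed in 1 and too close to call in 24; that count includes this pair.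

Looking ahead to the next pair of this class, estimate the difference in the conductor-like model of toluene by the one in the gas phase; eight times out of ten the two lie within 0.8 kcal/mol; the lower member stays the lower in 854 of 879 pairs that can be ranked; single reaction energies are shifted at least twice as much, 1.4 kcal/mol against 0.4 kcal/mol in the median; the accuracy of the continuum model is not what these counts test.

This pair's own difference changes by 0.3 kcal/mol between the two settings, within the rule's 0.8 kcal/mol; the ranking is the same both times: the cyanomethyl member lies lower in the gas phase and in the conductor-like model of toluene.

How often such an estimate holds was counted on some computed cases of the class; for further cases it may hold less often.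

B3LYP-D3(BJ)/def2-SVP puts the gas-phase reaction energies too high: on the same geometries ωB97M-V/def2-TZVP gives -51.3 kcal/mol for the 4-chlorophenyl member and -52.1 kcal/mol for the cyanomethyl member.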